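`Cl[C:9]1=[CH:8][CH:5]=[CH:1]C1.N#C[C:7]#[C:6]C#N>>N#C[C:7]1=[C:6](C#N)[C@@H:1]2C[C@@:9]1(Cl)[CH:8]=[CH:5]2`

`C[C:9]1=[CH:8][CH:5]=[CH:1]C1.N#C[C:7]#[C:6]C#N>>C[C@@:9]12C[C@@H:1]([CH:5]=[CH:8]1)[C:6](C#N)=[C:7]2C#N`

Taken from left to right as drawn, each of the two reactions is a Diels-Alder reaction with an alkyne as the dienophile.

In the chloro member and the methyl member alike, the left-hand side holds the same alkyne, with C7 and C6 joined by a triple bond and one cyano group on each of these two carbons. Beside it stands a five-membered carbon ring with double bonds at C9-C8 and C5-C1, closed by a methylene carbon between C9 and C1. The right-hand side of each reaction is one bicyclic molecule. Two bonds form, C9-C7 and C1-C6, and a six-membered carbon ring runs through C9, C7, C6, C1, C5 and C8, with the methylene carbon bridging C9 and C1. C8-C5 rises to a double bond. C9-C8 drops to a single bond, and C5-C1 drops to a single bond. C7-C6 is a triple bond on the left-hand side and a double bond on the right-hand side. The one group that changes from member to member is the substituent on C9: a chlorine atom in the chloro member, a methyl group in the methyl member. On both sides it sits directly on C9, an atom whose bonds change: on the left-hand side C9 is an end of the double bond C9-C8, and on the right-hand side it carries the new bond C9-C7.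

Reaction energies are ranked with their signs, the more negative being the lower, and not ranked at 1.0 kcal/mol or less apart; for both members the reaction energy is taken between the separate, relaxed molecules of the two sides, right-hand side less left-hand side; in the solvent model no structure is relaxed again: reactants and products stand as optimised in the gas phase; what is compared throughout is the electronic reaction energy at B3LYP-D3(BJ)/def2-SVP. For the reaction energy in the gas phase the calculation returns -37.8 kcal/mol for the chloro member and -40.1 kcal/mol for the methyl member, so that the methyl member lies 2.3 kcal/mol lower. In a conductor-like polarizable continuum model of acetonitrile the chloro member shows a reaction energy of -40.7 kcal/mol, the methyl member one of -42.8 kcal/mol: the methyl member is lower in reaction energy by 2.1 kcal/mol. The difference, the methyl member's reaction energy less the chloro member's, is what a formal exchange would cost or give: the methyl member's reaction forwards together with the chloro member's backwards. The step from the gas phase to the conductor-like model of acetonitrile changes the reaction energy of the chloro member by -2.9 kcal/mol and that of the methyl member by -2.7 kcal/mol; with its sign, the difference is -2.3 kcal/mol before and -2.1 kcal/mol after the change, 0.2 kcal/mol apart. Within the class (112 counted pairs from 157 reactions), a reaction energy shifts by 1.0 kcal/mol in the median, a difference by 0.4 kcal/mol (sizes only); eight in ten differences change by 0.9 kcal/mol at most; of 92 pairs with a lower member in the gas phase, that member is still the lower in the conductor-like model of acetonitrile in 84, the other one in none, and the call is too close in 8; the pairs counted for the class include this pair. If a pair is a new one of this class, the difference in the conductor-like model of acetonitrile can be put equal to the one in the gas phase, a rule that is off by 0.9 kcal/mol or less eight times out of ten; the ranking is kept in 84 of 92 ranked pairs; for a single reaction energy the median shift is 1.0 kcal/mol: at least twice a difference's 0.4 kcal/mol; the accuracy of the continuum model is not what these counts test. For this pair the rule is off by 0.2 kcal/mol, a miss within the 0.9 kcal/mol that covers eight pairs in ten; and the methyl member keeps the lower reaction energy from the gas phase to the conductor-like model of acetonitrile.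

How often such an estimate holds was counted on some computed cases of the class; for further cases it may hold less often.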